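Which bonds must be made and which must change in `CC[N+:4](=[CH2:8])[O-:2].C[C:5]#[CH:6]>>CC[N:4]1[CH2:8][C:5](C)=[CH:6][O:2]1`, what barrier does this step have in two kinds of calculation, and what does that allow for a next step of its class? The step drawn here, read from left to right, is a 1,3-dipolar cycloaddition of a nitrone to an alkyne.

Two bonds have to be made, C8-C5 and O2-C6, and none breaks as drawn. C8-N4 drops to a single bond, and C5-C6 drops to a double bond. N4-O2 is drawn as a single bond on both sides of the arrow.

The nitrone `[CH2:8]=[N+:4]([O-:2])CC` supplies a chain of three atoms: O2, N4 and C8. N4, the atom between the two ends, carries a formal positive charge and an ethyl group, and it is bonded to O2 and C8 as well. O2 carries a formal negative charge and has no other substituent. C8 is a methylene end with two hydrogens, doubly bonded to N4. The alkyne `[CH:6]#[C:5]C` supplies two carbons joined by a triple bond: C5 bears a methyl group, and C6 is the terminal carbon with one hydrogen. As drawn, the methylene end C8 pairs with the methyl-bearing C5, and O2 pairs with the hydrogen-bearing C6. The ethyl group on N4 and the methyl group on C5 take part in no bond change.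

The product `CC[N:4]1[CH2:8][C:5](C)=[CH:6][O:2]1` is a neutral ring of five atoms with C8-C5 and O2-C6 as its new bonds. N4 and O2 now bear no formal charge, C8 is a ring methylene, and C5, with its methyl group, and C6, with its hydrogen, are the two ends of the ring's double bond.

Electronic energies in the gas phase, barriers from the separated molecules; both levels on geometries from B3LYP-D3(BJ)/def2-SVP. This step's barrier is 12.0 kcal/mol at B3LYP-D3(BJ)/def2-SVP and 16.7 kcal/mol at ωB97M-V/def2-TZVP: it moves by +4.7 kcal/mol. Over 194 steps of the class, computed alike, that change has a median of +4.8 kcal/mol; its middle eight tenths run from +3.5 kcal/mol to +5.6 kcal/mol: this step lies inside that span. Add the class's median to a barrier at B3LYP-D3(BJ)/def2-SVP: in eight of ten or more of these steps the sum lay within 1.3 kcal/mol of the barrier at ωB97M-V/def2-TZVP; on a next step of the class allow for as much. Tried on this step: 16.8 kcal/mol expected, 16.7 kcal/mol found at ωB97M-V/def2-TZVP: off by 0.1 kcal/mol, inside the allowance.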